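Reading `CS[C:10]1=[CH:9][C@@H:2]2[C:1](c3ccccc3)=[CH:8][C@H:3]1[C:7](=O)[O:5]2>>O=[C:7]=[O:5].CS[c:10]1[cH:3][cH:8][c:1](-c2ccccc2)[cH:2][cH:9]1` from left to right, the two bonds to break are C3-C7 and C2-O5. As drawn, from left to right, this step is a retro-Diels-Alder loss of carbon dioxide from the bicyclic adduct of a 2-pyrone and an alkyne.

The left side is one molecule, a bicycle built on a six-membered carbon ring. Bridgehead atoms C2 and C3 each carry one hydrogen, and they are linked three ways: through the pair C9 and C10, through the pair C1 and C8, and through the lactone unit of O5 and C7. In that unit C7 carries the carbonyl oxygen and is bonded to C3, while O5 is bonded to C2. C10 carries a methylthio group, attached through sulfur, and C9 carries a hydrogen. C1 carries a phenyl group, and C8 carries a hydrogen. C10-C9 and C8-C1 are the two carbon-carbon double bonds of the bicycle.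

The right side has no bond between atoms that were apart on the left, and it consists of two separate molecules. One is carbon dioxide, made of C7, O5 and the carbonyl oxygen; O5-C7 rises to a double bond. The other is a benzene ring of C1, C2, C9, C10, C3 and C8, with the methylthio group on C10 and the phenyl group on C1, opposite each other across the ring. C3-C8, C3-C10, C1-C2 and C2-C9, single on the left, gain double-bond character as bonds of that benzene ring. C8-C1 and C10-C9 end up as ring bonds of the same benzene ring.

The comparison is of electronic energies in the gas phase; one set of geometries, optimised at B3LYP-D3(BJ)/def2-SVP, serves both levels; by reaction energy is meant the difference between the separate, relaxed molecules of the two sides. This step's reaction energy reads -45.7 kcal/mol at B3LYP-D3(BJ)/def2-SVP and -42.3 kcal/mol at ωB97M-V/def2-TZVP: a shift of +3.4 kcal/mol. Over 367 counted steps of this class, the same change of level shifts the reaction energy by +3.6 kcal/mol in the median, by +3.0 kcal/mol to +4.4 kcal/mol in eight of ten; this step, one of those counted, lies inside that span. For a further step in this class, its reaction energy at B3LYP-D3(BJ)/def2-SVP plus 3.6 kcal/mol stands for the one at ωB97M-V/def2-TZVP, allowing 0.8 kcal/mol (how far that span reaches from its median); such a margin covers the move from one level to the other and says nothing of the error left at the second. On this step: -45.7 kcal/mol plus 3.6 kcal/mol gives -42.1 kcal/mol; at ωB97M-V/def2-TZVP the calculation gives -42.3 kcal/mol; the difference, 0.2 kcal/mol, is inside the margin.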